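Question: for the cycloaddition of `C=C/C=C/Br` with `CO/C=C/C=O`, what does "the barrier" mean, and which numbers may be quoted for it?

Start with the drawn structures, `Br/[CH:2]=[CH:7]/[CH:4]=[CH2:3].CO/[CH:1]=[CH:5]/C=O>>CO[C@@H:1]1[CH2:3][CH:4]=[CH:7][C@@H:2](Br)[C@H:5]1C=O`. In the diene `Br/[CH:2]=[CH:7]/[CH:4]=[CH2:3]` the bromine sits on C2, one end of the four-carbon chain, while the other end, C3, is an unsubstituted methylene. In the second partner `CO/[CH:1]=[CH:5]/C=O` the methoxy group sits on C1 and the aldehyde group on C5. The new bonds are C3-C1, which forms, and C2-C5, which forms. So the methylene end meets the carbon with the methoxy group, and the carbon with bromine meets the carbon with the aldehyde group. C3-C4 drops to a single bond, C7-C2 drops to a single bond, C1-C5 drops to a single bond, and C4-C7 rises to a double bond. The product is `CO[C@@H]1CC=C[C@@H](Br)[C@H]1C=O`, a cyclohexene. At the transition state the reacting atoms form a ring of six atoms, endo, with the diene s-cis.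

How high is the climb to this saddle point, and from which starting point is it counted? A convention comes in at this point: energies are given in electronic energy at ωB97M-V/def2-TZVP//B3LYP-D3(BJ)/def2-SVP in the gas phase, unless something else is named, and a barrier is counted from the separated molecules. On these terms the calculation finds a barrier of 22.4 kcal/mol in electronic energy above the separated molecules at ωB97M-V/def2-TZVP//B3LYP-D3(BJ)/def2-SVP in the gas phase.

Which other starting point is there for the count? For the same saddle point the computed energies give a barrier of 21.2 kcal/mol in electronic energy above the complex of the two partners at ωB97M-V/def2-TZVP//B3LYP-D3(BJ)/def2-SVP in the gas phase.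

What do other levels return for unchanged geometries? Side by side, keeping the structures of the saddle point and of the minima on both sides as B3LYP-D3(BJ)/def2-SVP gave them, the barrier in electronic energy above the separated molecules in the gas phase is 15.9 kcal/mol at B3LYP-D3(BJ)/def2-SVP, 15.9 kcal/mol at B3LYP-D3(BJ)/6-31G(d), 17.7 kcal/mol at M06-2X/6-31G(d), 24.6 kcal/mol at ωB97X-D/def2-TZVP and 22.4 kcal/mol at ωB97M-V/def2-TZVP. Against the level of the geometry itself, in electronic energy in the gas phase, the change from B3LYP-D3(BJ)/def2-SVP to B3LYP-D3(BJ)/6-31G(d)//B3LYP-D3(BJ)/def2-SVP moves the barrier, counted from the separated molecules, by 0.0 kcal/mol, which counts as about the same. Next, in electronic energy in the gas phase, the change from B3LYP-D3(BJ)/def2-SVP to M06-2X/6-31G(d)//B3LYP-D3(BJ)/def2-SVP raises the barrier, counted from the separated molecules, by 1.8 kcal/mol. With the third functional, in electronic energy in the gas phase, the change from B3LYP-D3(BJ)/def2-SVP to ωB97X-D/def2-TZVP//B3LYP-D3(BJ)/def2-SVP raises the barrier, counted from the separated molecules, by 8.7 kcal/mol.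

What does a surrounding medium do to the number? For toluene, going from the gas phase to a conductor-like polarizable continuum model of toluene at B3LYP-D3(BJ)/def2-SVP, in electronic energy, raises the barrier, counted from the separated molecules, by 1.1 kcal/mol, and going from the gas phase to the SMD (solvation model based on density) continuum model of toluene at B3LYP-D3(BJ)/def2-SVP, in electronic energy, raises the barrier, counted from the separated molecules, by 1.1 kcal/mol. For acetonitrile, going from the gas phase to a conductor-like polarizable continuum model of acetonitrile at B3LYP-D3(BJ)/def2-SVP, in electronic energy, raises the barrier, counted from the separated molecules, by 2.0 kcal/mol, and going from the gas phase to the SMD (solvation model based on density) continuum model of acetonitrile at B3LYP-D3(BJ)/def2-SVP, in electronic energy, raises the barrier, counted from the separated molecules, by 1.6 kcal/mol.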